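Start with what sits on the reacting atoms in the drawing: `CC(=O)[N-:9][N+:6](C)=[CH2:1].C[C:3]#[C:8]CO>>CC(=O)[N:9]1[N:6](C)[CH2:1][C:8](CO)=[C:3]1C`. As drawn, from left to right, this step is a 1,3-dipolar cycloaddition of an azomethine imine to an alkyne.

One molecule is built on a chain of three atoms, C1, N6 and N9. C1 is a bare methylene end, bearing two hydrogens, and it is double-bonded to N6. N6 carries a methyl group and the formal positive charge. N9, joined to N6 by a single bond, carries an acetyl group and the formal negative charge, so a carbonyl group sits directly on a reacting atom. The other molecule is an alkyne whose triple bond runs between C3 and C8, and neither of these two carbons bears a hydrogen. C3 carries a methyl group. C8 carries a hydroxymethyl group, and its hydroxyl stands one carbon away from the reacting atom. No hydrogen changes place in this step, and the hydroxyl and the carbonyl of the acetyl group stay as drawn.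

Two bonds form, and they tie the ends of the three-atom chain to the ends of the alkyne. C1-C8 forms at the methylene end. N9-C3 forms at the nitrogen with the acetyl group. C1-N6 drops to a single bond. C8-C3 drops to a double bond. The product is a five-membered ring with no formal charges, and its one carbon-carbon double bond lies in the ring. N9 now bears the acetyl group, N6 and C3, while C1 has become a ring methylene between N6 and C8.

On geometries from B3LYP-D3(BJ)/def2-SVP throughout: electronic energies in the gas phase, with barriers from the separated molecules. The barrier of this step: 17.1 kcal/mol at B3LYP/def2-SVP; 8.5 kcal/mol at B3LYP-D3(BJ)/def2-SVP; the move, -8.6 kcal/mol. Eight of ten of the 53 steps of its class computed alike show a move between -9.3 kcal/mol and -6.8 kcal/mol, with a median of -7.6 kcal/mol: this step lies inside that span. A next step of this class computed alike: its barrier at B3LYP/def2-SVP plus the class's median, give or take 1.7 kcal/mol, is what to expect at B3LYP-D3(BJ)/def2-SVP: it held in eight of ten or more of these steps. For this step too the sum came within the allowance: 9.5 kcal/mol, 1.0 kcal/mol from its barrier at B3LYP-D3(BJ)/def2-SVP; with nothing added the two barriers lie 8.6 kcal/mol apart; this step is one of the 53 steps counted.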